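Study notes, one step, forecast against calculation. The forecaster could see the structures, the bonds that change, the level and the medium; it could see no number from the calculation, neither an energy nor a length. Here is the step as drawn: `C[C:7]1=[C:8](c2ccc(F)cc2)[CH2:4][S:5](=O)(=O)[CH2:6]1>>C[C:7]([C:8](c1ccc(F)cc1)=[CH2:4])=[CH2:6].O=[S:5]=O`. As drawn, from left to right, this step is a cheletropic loss of sulfur dioxide from a 3-sulfolene to a diene.

Reading the left side, the ring has five atoms: S5, C4, C8, C7 and C6. S5 carries two oxygens, and C4 and C6 are its two methylene neighbours. C7 and C8 share the ring double bond. C7 bears a methyl group and C8 bears the para-fluorophenyl group. C4 is bonded to the carbon with the aryl group, and C6 is bonded to the carbon with the methyl group. Going to the right side, C4-S5 and C6-S5 break, and sulfur leaves with its two oxygens. C4-C8 rises to a double bond, C7-C6 rises to a double bond, and C8-C7 drops to a single bond. The open product is a diene with two methylene ends, the methyl group on one inner carbon and the aryl group on the other.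

Next, the forecast. The forecaster pictured both carbon-sulfur bonds stretching together while the ring double bond relocated. It reasoned that the methyl group and the aryl group would both stabilise the developing diene. It thought that the aryl group in particular could conjugate with the forming C4-C8 double bond. That should lower the barrier somewhat relative to the parent ring without those groups. It should also make the step a little asynchronous. The forecaster argued that the bond to C4 would be somewhat more advanced in breaking than the bond to C6. From there the forecaster expected C4-S5 to be a bit longer than C6-S5 at the transition state. The forecaster judged that both bonds would be clearly stretched at that point with sulfur still interacting with both carbons. The new double bonds should be only partly formed there. The forecaster concluded that this stretching and this partial formation would place the transition state in the middle of the path.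

On to the computed path. For the energies, the level is ωB97M-V/def2-TZVP//B3LYP-D3(BJ)/def2-SVP in the gas phase and the energies are given in electronic energy, unless something else is named; a barrier is counted from the minimum at the reactant end of the path. The path runs in one stage. The climb comes out as a barrier of 35.2 kcal/mol in electronic energy above the minimum at the reactant end of the path at ωB97M-V/def2-TZVP//B3LYP-D3(BJ)/def2-SVP in the gas phase. The blind forecast of 34.0 kcal/mol for the barrier in electronic energy above the minimum at the reactant end of the path at ωB97M-V/def2-TZVP//B3LYP-D3(BJ)/def2-SVP in the gas phase was 1.2 kcal/mol too low, which counts as a hit. The other energy of this step is a 15.0 kcal/mol reaction energy in electronic energy between the minima at the two ends of the path at ωB97M-V/def2-TZVP//B3LYP-D3(BJ)/def2-SVP in the gas phase.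

Now the two bonds that break, one at a time. Take C4-S5. The calculation has C4-S5 at 1.83 Å at the reactant end of the path and C4-S5 at 2.16 Å at the transition state. The forecast of 2.40 Å for C4-S5 was 0.24 Å too long. Then C6-S5, the bond to the methylene next to the methyl-bearing carbon. The optimised structures have C6-S5 at 1.83 Å at the reactant end of the path and C6-S5 at 2.44 Å at the transition state. The forecast of 2.32 Å for C6-S5 was 0.12 Å too short, which counts as a hit. Side by side, C6-S5 at the transition state, 2.44 Å, is longer than C4-S5, 2.16 Å. The forecast that C4-S5 would be the longer bond and the more advanced in breaking does not hold.

What do the electrons do over the same stretch? Bond orders are Wiberg bond orders in the IAO basis and charges are IAO charges, at B3LYP-D3(BJ)/def2-SVP. The breaking pair stands at a bond order of 0.44 for C4-S5 at the transition state and a bond order of 0.29 for C6-S5. Among the ring carbons, the computed values are a bond order of 1.30 for C4-C8, a bond order of 1.42 for C7-C6 and a bond order of 1.40 for C8-C7. The charge on sulfur runs from S5 with a charge of 1.92 e at the reactant end of the path to S5 with a charge of 1.52 e at the transition state. At the methylene carbons the values run from C4 with a charge of -0.44 e at the reactant end of the path to C4 with a charge of -0.35 e at the transition state, and from C6 with a charge of -0.45 e at the reactant end of the path to C6 with a charge of -0.31 e at the transition state.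

How far along the path does that put the saddle point? C4-S5 has made 45% of its change in bond order, and C6-S5 has made 62% of its change in bond order. The two breaking bonds have made 54% of their change in bond order on average. The blind forecast that the transition state would be central holds: the saddle point is central.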